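`c1csc([C:8]#[N+:9][O-:1])c1.COC(=O)[C:5](F)=[CH2:4]`

Two bonds have to be made, C8-C4 and O1-C5, and what has to be known at the outset is which atoms they join: `c1csc([C:8]#[N+:9][O-:1])c1.COC(=O)[C:5](F)=[CH2:4]>>COC(=O)[C@@:5]1(F)[O:1][N:9]=[C:8](c2cccs2)[CH2:4]1`. C8 carries the thiophene ring and is drawn with a triple bond to N9, which holds O1. C4 is a methylene end, and C5 bears the fluorine and the ester group. C4-C5 drops to a single bond, and C8-N9 is drawn as a double bond in the product. The product ring holds C4, C5, O1, N9 and C8, five atoms as drawn. As drawn, from left to right, this step is a 1,3-dipolar cycloaddition of a nitrile oxide to an alkene.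

Where was the saddle point found? It was optimised, with the minima on both sides, at B3LYP-D3(BJ)/def2-SVP, and each other level here is a single point on those geometries. At the saddle point the reacting atoms form a ring of five atoms, and the ester carbonyl group on C5 is s-cis to the reacting C4-C5 double bond. Two questions stay open. How high is the barrier at each level, and how far apart do the levels put it?

Unless the sentence names something else, read every energy as electronic energy at B3LYP-D3(BJ)/def2-SVP in the gas phase and every barrier as measured from the separated molecules. What, then, does the geometry's own level say? Its answer is a barrier that comes to 6.9 kcal/mol above the separated molecules, in electronic energy at B3LYP-D3(BJ)/def2-SVP in the gas phase. For the two sides of the step, the calculation has a reaction energy that comes to -47.5 kcal/mol between the separate, relaxed molecules of the two sides, in electronic energy at B3LYP-D3(BJ)/def2-SVP in the gas phase.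

What remains with the dispersion term left out? The saddle point now stands at a barrier that comes to 13.7 kcal/mol above the separated molecules, in electronic energy at B3LYP/def2-SVP//B3LYP-D3(BJ)/def2-SVP in the gas phase. At B3LYP-D3(BJ)/def2-SVP, in electronic energy, the D3(BJ) dispersion term lowers the barrier, counted from the separated molecules, by 6.8 kcal/mol. The two sides of the step come out at a reaction energy that comes to -41.3 kcal/mol between the separate, relaxed molecules of the two sides, in electronic energy at B3LYP/def2-SVP//B3LYP-D3(BJ)/def2-SVP in the gas phase.

Now restore that term and change the basis set alone: what is the figure then? The computed value is a barrier that comes to 9.5 kcal/mol above the separated molecules, in electronic energy at B3LYP-D3(BJ)/def2-TZVP//B3LYP-D3(BJ)/def2-SVP in the gas phase. With B3LYP-D3(BJ)/def2-SVP as the reference, B3LYP-D3(BJ)/def2-TZVP//B3LYP-D3(BJ)/def2-SVP gives a barrier, counted from the separated molecules, that is 2.6 kcal/mol higher, in electronic energy in the gas phase. For the two sides, this calculation has a reaction energy that comes to -43.5 kcal/mol between the separate, relaxed molecules of the two sides, in electronic energy at B3LYP-D3(BJ)/def2-TZVP//B3LYP-D3(BJ)/def2-SVP in the gas phase.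

One question is left: what does another functional give on that basis set? The saddle point here shows a barrier that comes to 11.6 kcal/mol above the separated molecules, in electronic energy at ωB97M-V/def2-TZVP//B3LYP-D3(BJ)/def2-SVP in the gas phase. With B3LYP-D3(BJ)/def2-SVP as the reference, ωB97M-V/def2-TZVP//B3LYP-D3(BJ)/def2-SVP gives a barrier, counted from the separated molecules, that is 4.7 kcal/mol higher, in electronic energy in the gas phase. The two sides of the step stand at a reaction energy that comes to -56.1 kcal/mol between the separate, relaxed molecules of the two sides, in electronic energy at ωB97M-V/def2-TZVP//B3LYP-D3(BJ)/def2-SVP in the gas phase.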